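Start with the reactant as drawn, `CCC[C@H:9]([CH:1]=[CH2:8])[O:3][C:7](OC)=[CH2:5]`. C9 is a stereocentre that carries a propyl chain, the vinyl group made of C1 and C8, and the oxygen O3. O3 is bonded on its other side to C7, and C7 bears a methoxy group and the terminal methylene C5. Two terminal methylene carbons, C5 and C8, thus stand at the ends of a chain of six atoms that runs C5, C7, O3, C9, C1, C8.

What has to change to reach `CCC/[CH:9]=[CH:1]/[CH2:8][CH2:5][C:7](OC)=[O:3]`? C5-C8 forms and O3-C9 breaks. C7-O3 rises to a double bond, which makes C7 the carbonyl carbon of a methyl ester, and C9-C1 rises to a double bond within the carbon chain. C5-C7 drops to a single bond, and C1-C8 drops to a single bond. The whole step reads `CCC[C@H:9]([CH:1]=[CH2:8])[O:3][C:7](OC)=[CH2:5]>>CCC/[CH:9]=[CH:1]/[CH2:8][CH2:5][C:7](OC)=[O:3]`.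

What shape does the saddle point take? In the optimised structure the reacting atoms form a ring of six atoms, and the shape is a chair.

How high is the saddle point, and where does the product lie? A convention is needed before any energy: the level is B3LYP-D3(BJ)/def2-SVP in the gas phase and the energies are given in electronic energy, unless something else is named; a barrier is counted from the reactant at its lowest located minimum. The optimisation itself yields a barrier in electronic energy above the reactant at its lowest located minimum at B3LYP-D3(BJ)/def2-SVP in the gas phase that comes to 19.1 kcal/mol. For the product side it yields a -34.8 kcal/mol reaction energy in electronic energy between the separate, relaxed molecules of the two sides at B3LYP-D3(BJ)/def2-SVP in the gas phase.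

How far does the number differ when other levels are applied as single points to the same optimised structures? Take one family by basis set, beginning with M06-2X/6-31G(d). The single points there lead to a barrier in electronic energy above the reactant at its lowest located minimum at M06-2X/6-31G(d)//B3LYP-D3(BJ)/def2-SVP in the gas phase that comes to 24.2 kcal/mol. As for the shift, set against B3LYP-D3(BJ)/def2-SVP, M06-2X/6-31G(d)//B3LYP-D3(BJ)/def2-SVP raises the barrier, counted from the reactant at its lowest located minimum, by 5.2 kcal/mol, both in electronic energy in the gas phase. The product side comes with a -34.9 kcal/mol reaction energy in electronic energy between the separate, relaxed molecules of the two sides at M06-2X/6-31G(d)//B3LYP-D3(BJ)/def2-SVP in the gas phase.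

What does the next basis set in the same family bring? The result is a barrier in electronic energy above the reactant at its lowest located minimum at M06-2X/6-311+G(d,p)//B3LYP-D3(BJ)/def2-SVP in the gas phase that comes to 24.1 kcal/mol. Set against B3LYP-D3(BJ)/def2-SVP, M06-2X/6-311+G(d,p)//B3LYP-D3(BJ)/def2-SVP raises the barrier, counted from the reactant at its lowest located minimum, by 5.0 kcal/mol, both in electronic energy in the gas phase. Beside it stands a -34.3 kcal/mol reaction energy in electronic energy between the separate, relaxed molecules of the two sides at M06-2X/6-311+G(d,p)//B3LYP-D3(BJ)/def2-SVP in the gas phase.

And the third basis set of this family? Here the single points return a barrier in electronic energy above the reactant at its lowest located minimum at M06-2X/def2-TZVP//B3LYP-D3(BJ)/def2-SVP in the gas phase that comes to 24.7 kcal/mol. Set against B3LYP-D3(BJ)/def2-SVP, M06-2X/def2-TZVP//B3LYP-D3(BJ)/def2-SVP raises the barrier, counted from the reactant at its lowest located minimum, by 5.7 kcal/mol, both in electronic energy in the gas phase. The two sides are linked by a -33.4 kcal/mol reaction energy in electronic energy between the separate, relaxed molecules of the two sides at M06-2X/def2-TZVP//B3LYP-D3(BJ)/def2-SVP in the gas phase.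

Two levels remain, both with the basis set just used. For ωB97X-D/def2-TZVP one obtains a barrier in electronic energy above the reactant at its lowest located minimum at ωB97X-D/def2-TZVP//B3LYP-D3(BJ)/def2-SVP in the gas phase that comes to 23.8 kcal/mol, along with a -36.8 kcal/mol reaction energy in electronic energy between the separate, relaxed molecules of the two sides at ωB97X-D/def2-TZVP//B3LYP-D3(BJ)/def2-SVP in the gas phase. Set against B3LYP-D3(BJ)/def2-SVP, ωB97X-D/def2-TZVP//B3LYP-D3(BJ)/def2-SVP raises the barrier, counted from the reactant at its lowest located minimum, by 4.7 kcal/mol, both in electronic energy in the gas phase.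

What of ωB97M-V/def2-TZVP? Its single points come to a barrier in electronic energy above the reactant at its lowest located minimum at ωB97M-V/def2-TZVP//B3LYP-D3(BJ)/def2-SVP in the gas phase that comes to 24.0 kcal/mol, along with a -35.1 kcal/mol reaction energy in electronic energy between the separate, relaxed molecules of the two sides at ωB97M-V/def2-TZVP//B3LYP-D3(BJ)/def2-SVP in the gas phase. Set against B3LYP-D3(BJ)/def2-SVP, ωB97M-V/def2-TZVP//B3LYP-D3(BJ)/def2-SVP raises the barrier, counted from the reactant at its lowest located minimum, by 4.9 kcal/mol, both in electronic energy in the gas phase.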